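`COC(=O)[C:4]([C:3](C1CCCC1)=[CH2:8])=[N+:6]=[N-:9]`

C8-N9, C3-C4 and C8-C3 are the bonds to watch in this reaction: `COC(=O)[C:4]([C:3](C1CCCC1)=[CH2:8])=[N+:6]=[N-:9]>>COC(=O)[C:4]1=[C:3](C2CCCC2)[CH2:8][N:9]=[N:6]1`. As drawn, from left to right, this step is a 1,5-electrocyclisation of a vinyldiazo compound to a 3H-pyrazole. The starting material holds the reacting atoms in an open chain: C8, C3, C4, N6 and N9. C8 is the methylene end of a carbon-carbon double bond, C8-C3. C3 carries a cyclopentyl ring and is joined by a single bond, C3-C4, to the diazo carbon. C4 carries the methyl ester group and is double-bonded to N6, the middle nitrogen of the diazo group, which bears the formal positive charge. N9 is the terminal nitrogen and bears the formal negative charge. C8-N9 forms between the methylene end and the terminal nitrogen, and this new bond closes the chain. C8-C3 and C4-N6 drop to single bonds and C3-C4 rises to a double bond. The product is a five-membered ring of three carbons and two nitrogens with no formal charges, in which C8 is a ring methylene bonded to N9 and C3 and C4 share the ring's carbon-carbon double bond. In this class one molecule passes through the saddle point; its barriers here are measured from the reactant at its lowest located minimum, at B3LYP-D3(BJ)/def2-SVP, gas phase, on that level's own geometries and harmonic frequencies. The zero-point energy is the vibrational energy left at absolute zero; the saddle point's share less the starting point's is added to the electronic barrier. With zero-point energy the barrier of this step reads 24.7 kcal/mol, in electronic energy 26.0 kcal/mol: they differ by the correction, -1.3 kcal/mol. 74 steps of the class are counted: their median correction is -1.0 kcal/mol, and four of five run from -1.2 kcal/mol to -0.8 kcal/mol; this step's correction lies under that range. An estimate for a further step of the class: its electronic barrier with 1.0 kcal/mol taken off, give or take 0.2 kcal/mol; at least four counted steps in five bear that out. Here: 25.0 kcal/mol with the median correction, 24.7 kcal/mol by the calculation: 0.3 kcal/mol apart, outside the margin.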